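What does it cost to get from the left of this drawing to the right? Here is the step on our board: `C[C:3](=[O:1])[O:7][C@H:5]1[C@H](O)CN(C(=O)CCc2ccc(C(F)(F)F)cc2)[CH2:4]1>>C[C:3]([OH:1])=[O:7].O=C(CCc1ccc(C(F)(F)F)cc1)N1C[C@@H](O)[CH:5]=[CH:4]1`.

As drawn, the step is a loss of acetic acid from an acetate.

Let us read the left side slowly. The reactant has a five-membered ring with one nitrogen in it. That nitrogen carries an amide carbonyl, and from the carbonyl a chain of two methylene groups runs to a benzene ring bearing a trifluoromethyl group. We leave that chain aside and look at the ring carbons. C4 is bonded to the ring nitrogen, to C5 and to H4. C5 bears the acetate through O7, and the next ring carbon beyond C5 bears a hydroxyl group.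

Now we count what has to change. O1-H4 forms, so the carbonyl oxygen of the acetate carries H4 in the product. O7-C5 breaks, and C4-H4 breaks. That makes one bond formed and two broken. On the drawing, C3-O1 becomes single, C3-O7 rises to a double bond, and C5-C4 becomes a double bond inside the ring.

That leaves us with questions for the saddle point. How far apart are the atoms of the three bonds that form or break? How much bonding remains or has appeared in each? What do the two carbon-oxygen bonds of the acetate and the ring bond C5-C4 look like there?

We take the distances as a row of pictures. In the reactant we see an O7-C5 distance of 1.44 Å at the reactant end of the path and a C4-H4 distance of 1.09 Å at the reactant end of the path. The saddle point shows 1.26 Å for O1-H4 and 1.96 Å for O7-C5 and 1.35 Å for C4-H4. In the acetic acid on the right of the drawing we have O1-H4 measuring 0.98 Å at the product end.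

A word on terms: the Wiberg bond orders stem from GFN2-xTB. Around the moving hydrogen, the optimised structure shows a bond order of 0.40 for O1-H4 at the saddle point and a bond order of 0.41 for C4-H4. Between the acetate and the ring we find a bond order of 0.33 for O7-C5. Inside the acetate there is a bond order of 1.40 for C3-O1 beside a bond order of 1.48 for C3-O7. The ring bond shows a bond order of 1.36 for C5-C4.

Now for our opening question, the height.

Barriers start from the path's first minimum, as gas-phase free energy (298 K, 1 atm, low modes treated after Grimme).

Both geometries and energies come from a neural network potential, OrbMol v2. The potential approximates ωB97M-V with def2-TZVPD. A small network taught on like steps at the potential's target DFT level adjusted the electronic energies and left the geometries unchanged.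

For this step the calculation shows a barrier that comes to 46.8 kcal/mol. A single starting conformer stands behind the barrier.

And where does the right side of the drawing lie? Here we have a 6.4 kcal/mol reaction energy from one end of the path to the other, where the products remain together as one complex. Thermal terms come from the uncorrected potential.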